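What does one see first in `C=C[N:5]([NH2:7])[CH:9](C)[OH:4]`? The forecaster thought of a loss of water across three heavy atoms. The hydroxyl oxygen O4 sits on C9, C9 is bonded to N5, and N5 carries the amino nitrogen N7 with its hydrogen H7. For water to leave, C9-O4 breaks, N7-H7 breaks and O4-H7 forms. Counting C9, N5, N7, H7 and O4 gives a ring of five atoms at the transition state. What remains is `[H]/[N:7]=[N+:5](\C=C)[CH-:9]C`, drawn with a positive formal charge on N5 and a negative one on C9, beside `O`.

What has to be known to place the transition state along the path? The forecaster reasoned that a product with separated charges should be poorly stabilized without a medium around it. It reasoned that the step should therefore cost energy overall, and that the transition state should look like the products. On the lengths, the forecaster argued that the carbon-oxygen bond would have to be almost gone, so that the departing oxygen could be basic enough to take a hydrogen from a weakly acidic nitrogen. The forecaster pictured the hydrogen roughly midway between nitrogen and oxygen. On the height, the forecaster judged that the five-membered ring should add no great penalty of its own. It reasoned that cutting a strong carbon-oxygen bond and an amine bond to hydrogen while separating charge should still demand a high barrier.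

Now to what the calculation gives, question by question. How does the path run? Here the path runs in one stage. Where do the atoms stand at the top? The starting geometry has C9-O4 at 1.41 Å at the reactant end of the path and N7-H7 at 1.03 Å. The saddle point shows 1.26 Å for O4-H7 and 2.18 Å for C9-O4 and 1.27 Å for N7-H7 at the transition state. Once the water is made, the calculation gives O4-H7 at 0.99 Å at the product end of the path.

Lengths alone do not say how much bonding is left, and that calls for bond orders; a word on their kind: the charges are IAO charges and the bond orders are of Wiberg's kind, in the IAO basis, at B3LYP-D3(BJ)/def2-SVP. The calculation finds C9-O4 with a bond order of 0.28 at the transition state, N7-H7 with a bond order of 0.49 and O4-H7 with a bond order of 0.42. In terms of progress, C9-O4 has covered 72% of the way to its product bond order. For the two bonds to the hydrogen, N7-H7 has covered 53% of the way to its product bond order, and O4-H7 has covered 55% of the way to its product bond order. Across the set, on average the three forming and breaking bonds stand at 60% of their change in bond order. The calculation also gives a synchronicity of 0.90 at the transition state. And the link between C9 and N5, drawn single on both sides? The calculation gives C9-N5 with a bond order of 1.40 at the transition state.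

How does the charge sit on the leaving oxygen? The calculation goes from a charge of -0.55 e on O4 at the reactant end of the path to a charge of -0.71 e on O4 at the transition state. On the carbon it puts a charge of 0.21 e on C9 at the reactant end of the path and a charge of 0.09 e on C9 at the transition state.

What remains is the energy, and the convention comes with it: unless something else is named, an energy here is an electronic energy at ωB97M-V/def2-TZVP on geometries from B3LYP-D3(BJ)/def2-SVP in the gas phase, and a barrier is counted from the minimum at the reactant end of the path. For the step as a whole the calculation gives a reaction energy of 36.0 kcal/mol in electronic energy between the minima at the two ends of the path at ωB97M-V/def2-TZVP//B3LYP-D3(BJ)/def2-SVP in the gas phase. For the climb it gives a barrier of 54.3 kcal/mol in electronic energy above the minimum at the reactant end of the path at ωB97M-V/def2-TZVP//B3LYP-D3(BJ)/def2-SVP in the gas phase.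

Then the verdicts, item by item. On the carbon-oxygen distance: the blind forecast of 2.15 Å for C9-O4 at the transition state came out 0.03 Å too short, which counts as a hit. On the nitrogen-hydrogen distance: the forecast of 1.32 Å for N7-H7 came out 0.05 Å too long, which counts as a hit. On the place of the saddle point along the path: the blind forecast that the transition state would be late does not hold: this is a central transition state. On the height: the blind forecast of 46.0 kcal/mol for the barrier in electronic energy above the minimum at the reactant end of the path at ωB97M-V/def2-TZVP//B3LYP-D3(BJ)/def2-SVP in the gas phase came out 8.3 kcal/mol too low.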